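Which bonds change in `CC[C:5](C)=[N+:9]=[N-:3].OC[C:8]#[CH:6]>>CC[C@:5]1(C)[N:9]=[N:3][C:8](CO)=[CH:6]1`, and what barrier does this step have?

As drawn, from left to right, this step is a 1,3-dipolar cycloaddition of a diazo compound to an alkyne. Two bonds have to be made, C5-C6 and N3-C8, and neither molecule gives up an atom or a group: every atom on the left of the arrow stands on the right as well. Begin with the diazo compound. Its carbon, C5, carries a methyl group and an ethyl group and is joined by a double bond to N9. N9 bears a formal positive charge and is joined by a double bond to the end nitrogen, N3, which bears a formal negative charge. Now the alkyne. C6 and C8 are linked by a triple bond. C6 is the terminal carbon and carries one hydrogen, and C8 carries a hydroxymethyl group, whose oxygen takes no part in the bond changes as drawn. The new bonds join the two ends of the diazo unit to the two alkyne carbons: C5 bonds to the terminal carbon C6, and N3 bonds to the substituted carbon C8. C5-N9 drops to a single bond. C6-C8 is a triple bond on the left and a double bond on the right. At the transition state the reacting atoms C5, C6, C8, N3 and N9 form a ring of five atoms. The drawn product holds a new five-membered ring, closed by C5-C6 and N3-C8. C5 is now a stereocentre with four single bonds, to the methyl group, the ethyl group, N9 and C6, and both nitrogens have a formal charge of zero.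

Counted from the separated molecules; in this class two molecules meet at the saddle point; all at B3LYP-D3(BJ)/def2-SVP in the gas phase, the geometries and harmonic frequencies too. Vibrations keep half a quantum each even at absolute zero: the zero-point energy; its change on the way to the saddle point goes into the barrier. A correction of +1.2 kcal/mol leads from 5.0 kcal/mol in electronic energy to 6.2 kcal/mol with zero-point energy. 227 reactions counted for the class: a median correction of +0.8 kcal/mol, four in five between +0.5 kcal/mol and +1.2 kcal/mol. Among these reactions a correction of +0.8 kcal/mol brought the electronic barrier to the one with zero-point energy, within a margin of 0.4 kcal/mol, in at least four cases in five. This reaction's own sum, 5.8 kcal/mol, misses the computed 6.2 kcal/mol by 0.4 kcal/mol: inside the margin.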